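In `C=CC[N+:1](=[CH2:9])[O-:3].COC[C:7]#[CH:2]>>C=CC[N:1]1[CH2:9][C:7](COC)=[CH:2][O:3]1` two bonds have to be made, C9-C7 and O3-C2, and no bond has to be broken outright. The step drawn here, read from left to right, is a 1,3-dipolar cycloaddition of a nitrone to an alkyne.

The nitrone `C=CC[N+:1](=[CH2:9])[O-:3]` brings three of the reacting atoms: C9, N1 and O3. N1 carries the formal positive charge and O3 the formal negative charge. N1 is bonded to C9 by a double bond, to O3 by a single bond, and to the methylene carbon of an allyl group. C9 is a methylene end, bearing two hydrogens and no other group. The allyl group thus stands on N1, and its carbon-carbon double bond lies outside the labelled atoms and is drawn unchanged in the product.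

The alkyne `[CH:2]#[C:7]COC` brings the other two reacting atoms, C7 and C2. C2 is the terminal carbon and bears one hydrogen. C7 is the internal carbon and bears a methoxymethyl group: the methylene carbon of that group is bonded directly to C7, and the ether oxygen is bonded to that methylene carbon.

The new bonds join the two partners end to end. C9-C7 links the methylene end of the nitrone to the substituted alkyne carbon, and O3-C2 links the oxygen to the terminal alkyne carbon. As C9-C7 forms, C9-N1 drops to a single bond. C7-C2 is drawn triple in the alkyne and double in the product. N1-O3 is drawn single on both sides of the reaction, while the formal charges on N1 and O3 are gone from the product.

The product `C=CC[N:1]1[CH2:9][C:7](COC)=[CH:2][O:3]1` is a neutral five-membered ring, running N1, C9, C7, C2, O3 and back to N1. In it, N1 keeps the allyl group, C9 is a ring methylene, C7 bears the methoxymethyl group, and C2 keeps its hydrogen and is bonded to O3.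

At the saddle point of this step, the reacting atoms form a ring of five atoms.

A bond's progress is the share made of its change in Wiberg bond order from end to end of the path; the energies, electronic, in the gas phase, at B3LYP-D3(BJ)/def2-SVP, count from the complex of the two partners. The barrier comes to 15.2 kcal/mol, the reaction energy to -43.0 kcal/mol. At the saddle point C9-C7 measures 2.19 Å (bond order 0.33) and O3-C2 measures 2.12 Å (bond order 0.32). The 223 steps of its class, computed alike, have a median of 31% for how far the two forming bonds have come at the saddle point, and eight of ten lie between 28% and 33%; here it is 31% on the mean: this step lies inside that span. Halved at the median of their reaction energies, -43.3 kcal/mol, these steps show a median of 29% at the saddle points of the more downhill half and of 32% in the other half: in this class the bonds have come less far at the saddle points of the more downhill steps; this step is of the less downhill half. The 87 classes computed alike, cut in three by their median reaction energies: in the most downhill third (-107.9 kcal/mol to -31.5 kcal/mol) the classes' saddle points lie at a median of 27%, in the middle third at 39%, in the third at the uphill end (-9.5 kcal/mol to +39.7 kcal/mol) at 51%; this step's class, at -43.3 kcal/mol, is of the first third; for related steps textbooks know this direction, the more downhill the earlier the saddle point, as the Hammond postulate. Eight of ten or more of the steps of this step's class keep within 3 points of its median; allow for as much on a next step of the class; less far the more downhill that next step is.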